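A student asks: what happens in `C/[C:2](N)=[CH:9]\[C:3](O)=[CH:5]/O>>C[C@@:2]1(N)[C@H:5](O)[C:3](O)=[CH:9]1`, what does its barrier come to in two kinds of calculation on one set of geometries, and what does that say for a next step of its kind?

A carbon-carbon bond forms, a carbon-carbon single bond becomes a double bond and two carbon-carbon double bonds become single bonds: this pattern the step shares with the other members of its class, steps that start from one molecule, all from a public data set, all recomputed alike. The sorting looks at the changing bonds and at which of them share an atom, at nothing beyond in the molecule; the members hold up to 10 non-hydrogen atoms.

C2-C5 is the one bond that has to be made, and it joins the two ends of the diene. No bond is lost outright: C3-C5 drops to a single bond, C2-C9 drops to a single bond, and C3-C9 rises to a double bond. The reactant is an open-chain diene whose four chain carbons run C2, C9, C3, C5. C2, at one end, bears a methyl group and an amino group. C5, at the other end, bears a hydroxy group and one hydrogen. Of the inner atoms, C9 bears one hydrogen and C3 bears a second hydroxy group. Both double bonds are drawn with a fixed geometry. At the saddle point the reacting atoms form a ring of four atoms. The product is a cyclobutene: the new bond closes a four-membered carbon ring, and C2 and C5 are now its two saturated carbons, each drawn as a stereocentre and each keeping its own groups.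

On geometries from B3LYP-D3(BJ)/def2-SVP throughout: electronic energies in the gas phase, with barriers from the minimum at the reactant end of the path. At B3LYP-D3(BJ)/def2-SVP this step's barrier is 40.2 kcal/mol, at ωB97M-V/def2-TZVP 40.7 kcal/mol: a move by +0.5 kcal/mol. Among the 388 steps of its class computed alike the median move is +1.2 kcal/mol; between -0.1 kcal/mol and +2.5 kcal/mol lie eight of ten: this step lies inside that span. Here the allowance outweighs the class's median move, +1.2 kcal/mol; for a next step computed alike expect the barrier at ωB97M-V/def2-TZVP within 1.3 kcal/mol of its barrier at B3LYP-D3(BJ)/def2-SVP plus the class's median: of the steps counted, eight of ten or more bear that out. Two distances for this step: 0.5 kcal/mol between its barriers at B3LYP-D3(BJ)/def2-SVP and at ωB97M-V/def2-TZVP as they stand, 0.7 kcal/mol once the median is added (41.4 kcal/mol): the latter is within the allowance; for this one step adding the median widens the miss. This step is one of the 388 steps counted.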